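Which bonds have to change in `N#CC[C:3](=[CH:8]/[CH:1]=[CH2:5])/[CH:4]=[CH:10]\[CH3:7]>>N#CC[C:3](/[CH:8]=[CH:1]\[CH3:5])=[CH:4]/[CH:10]=[CH2:7]`? H7-C7 has to break and H7-C5 has to form. How far apart are those two carbons in the drawing? C7 and C5 are the two ends of a chain of seven carbons, running C7, C10, C4, C3, C8, C1, C5, and the cyano group hangs on C3 through a methylene carbon. What else has to change along that chain? In the drawn structures, C7-C10 rises to a double bond, C4-C3 rises to a double bond and C8-C1 rises to a double bond, while C10-C4 drops to a single bond, C3-C8 drops to a single bond and C1-C5 drops to a single bond.

As drawn, from left to right, this step is a [1,7]-sigmatropic hydrogen shift. The molecules on the two sides of this step are the same, though atoms have changed places: the step is degenerate.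

What has to be known next is the height of the saddle point between these two structures, and a height means nothing until the level behind it is named. The saddle point and the minima on both sides were optimised at B3LYP-D3(BJ)/def2-SVP, and every other level here is a single point on those geometries. The level is B3LYP-D3(BJ)/def2-SVP in the gas phase, the energies are given in electronic energy and a barrier is counted from the reactant at its lowest located minimum, unless something else is named.

Two questions are open. How high is the barrier at the level of the geometries, and what becomes of that number on the same structures at other levels?

For the passage of H7 from C7 to C5, the calculation gives a barrier of 21.3 kcal/mol at B3LYP-D3(BJ)/def2-SVP in the gas phase, in electronic energy, above the reactant at its lowest located minimum. Beside it stands a 0.0 kcal/mol reaction energy at B3LYP-D3(BJ)/def2-SVP in the gas phase, in electronic energy, between the reactant and the product, each at its lowest located minimum.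

Does that number survive a change of basis set? A sceptic changes one thing at a time, keeping the structures. Single points at B3LYP-D3(BJ)/6-31G(d) come next. They yield a barrier of 22.6 kcal/mol at B3LYP-D3(BJ)/6-31G(d)//B3LYP-D3(BJ)/def2-SVP in the gas phase, in electronic energy, above the reactant at its lowest located minimum. For the two ends of the step, the same single points have a 0.0 kcal/mol reaction energy at B3LYP-D3(BJ)/6-31G(d)//B3LYP-D3(BJ)/def2-SVP in the gas phase, in electronic energy, between the reactant and the product, each at its lowest located minimum. From B3LYP-D3(BJ)/def2-SVP to B3LYP-D3(BJ)/6-31G(d)//B3LYP-D3(BJ)/def2-SVP the barrier, counted from the reactant at its lowest located minimum, rises by 1.3 kcal/mol; both barriers are in electronic energy in the gas phase.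

And the remaining basis set, at B3LYP-D3(BJ)/def2-TZVP? Here the climb from the reactant comes out as a barrier of 23.4 kcal/mol at B3LYP-D3(BJ)/def2-TZVP//B3LYP-D3(BJ)/def2-SVP in the gas phase, in electronic energy, above the reactant at its lowest located minimum. For the two ends, the calculation has a 0.0 kcal/mol reaction energy at B3LYP-D3(BJ)/def2-TZVP//B3LYP-D3(BJ)/def2-SVP in the gas phase, in electronic energy, between the reactant and the product, each at its lowest located minimum. From B3LYP-D3(BJ)/def2-SVP to B3LYP-D3(BJ)/def2-TZVP//B3LYP-D3(BJ)/def2-SVP the barrier, counted from the reactant at its lowest located minimum, rises by 2.1 kcal/mol; both barriers are in electronic energy in the gas phase.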